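The 2-furyl member: `c1coc([N+:3]([BH3-:9])=[CH2:2])c1>>c1coc([N:3]([BH2:9])[CH3:2])c1`. The 4-methoxyphenyl member: `COc1ccc([N+:3]([BH3-:9])=[CH2:2])cc1>>COc1ccc([N:3]([BH2:9])[CH3:2])cc1`.

The pair shown is made of two reactions of a single class: each time, from left to right as drawn, a hydride shift from boron to carbon in the Lewis adduct of a borane and an imine.

Both members have the same reacting core: a nitrogen, N3, bonded to a carbon, C2, and to a boron, B9. On the left-hand side of each reaction, N3 carries a positive formal charge and B9 a negative one; C2 is a methylene end, double-bonded to N3, and B9 holds three hydrogens, H9 among them. On the right-hand side N3 and B9 are neutral, C2 is a methyl carbon with three hydrogens, and B9 holds two. The new bond is H9-C2. The bond that is gone is B9-H9. C2-N3 drops to a single bond. One group differs between the members: the third substituent on N3, bonded directly to that atom on both sides. In the 2-furyl member it is a five-membered ring with one oxygen, attached through the ring carbon next to that oxygen. In the 4-methoxyphenyl member it is a six-membered carbon ring, with its methoxy group further off, on the ring carbon opposite the one attached to N3.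

Both reaction energies are defined alike: the difference between the reactant and the product, each at its lowest located minimum, with the left-hand side subtracted; a difference of 1.0 kcal/mol or less is too close to call; above that, the lower reaction energy is the more negative or less positive one; neither the kind of energy nor the level changes: each number is an electronic reaction energy at B3LYP-D3(BJ)/def2-SVP; the structures of reactants and products were optimised once, in the gas phase, and both media use them. In the gas phase the reaction energy of the 2-furyl member is -31.2 kcal/mol and that of the 4-methoxyphenyl member -30.4 kcal/mol; the two differ by 0.8 kcal/mol: too close to call. The reaction energies in a conductor-like polarizable continuum model of acetonitrile are -26.2 kcal/mol (the 2-furyl member) and -24.4 kcal/mol (the 4-methoxyphenyl member): the 2-furyl member is lower in reaction energy by 1.8 kcal/mol. The 4-methoxyphenyl member's reaction energy less the 2-furyl member's equals the energy of an exchange on paper, in which the 4-methoxyphenyl member's reaction runs forwards and the 2-furyl member's backwards. From the gas phase to the conductor-like model of acetonitrile, +5.0 kcal/mol is the shift of the 2-furyl member's reaction energy and +6.0 kcal/mol that of the 4-methoxyphenyl member's; the difference reads +0.8 kcal/mol in the gas phase and +1.8 kcal/mol in the conductor-like model of acetonitrile and so changes by 1.0 kcal/mol. For this class the count runs over 115 pairs, which draw on 80 reactions: signs aside, the median is 5.5 kcal/mol for a reaction energy's shift and 0.6 kcal/mol for a difference's change, and 1.0 kcal/mol bounds the change in eight pairs out of ten; a lower member is named in the gas phase in 79 pairs; in the conductor-like model of acetonitrile that member stays lower in 69, gives way in none, and the call is too close in 10; this pair is one of the pairs counted for the class. In the case of one more pair from this class, no correction is applied: the difference in the gas phase is taken over in the conductor-like model of acetonitrile, and eight times out of ten that misses by 1.0 kcal/mol or less; in 69 of the 79 ranked pairs the lower member stays the same; for a single reaction energy the median shift is 5.5 kcal/mol: at least twice a difference's 0.6 kcal/mol; agreement between the two settings is counted; the accuracy of the continuum model is a separate matter. This pair: a change of 1.0 kcal/mol in the difference, within the 1.0 kcal/mol that covers eight pairs in ten; in the gas phase no lower member can be named, while in the conductor-like model of acetonitrile the 2-furyl member lies lower.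

How often such an estimate holds was counted on some computed cases of the class; for further cases it may hold less often.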